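Question: how high is the barrier of the step `C/[CH:6]=[CH:9]/c1ccccc1F.C[C:8](=[O:10])[O:1][OH:7]>>C[C@H:6]1[C@H:9](c2ccccc2F)[O:7]1.C[C:8]([OH:10])=[O:1]`, how far does that figure depend on the method, and where does the step lead?

C6 carries a methyl group, C9 carries an aryl ring with fluorine ortho to the point of attachment, and a trans double bond joins C6 and C9. O7 is the outer oxygen of the peroxide group: it bears H7 and is bonded to O1. O1 sits on C8, which also carries the carbonyl oxygen O10. As drawn, C6-O7, C9-O7 and H7-O10 form, while O7-H7 and O7-O1 break. C6-C9 drops to a single bond, C8-O10 drops to a single bond and O1-C8 rises to a double bond. The product `C[C@@H]1O[C@H]1c1ccccc1F` holds a three-membered ring of two carbons and one oxygen, and `CC(=O)O` is the carboxylic acid.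

As drawn, from left to right, this step is an epoxidation of an alkene by a peracid (the Prilezhaev reaction).

The forecaster reasoned that the methyl group and the conjugated ring would make the alkene a better nucleophile toward the electrophilic O7. That donation should lower the barrier. The forecaster judged the effect of the ortho fluorine to be small. It expected no penalty from the trans arrangement, which should leave the approach of the peracid open.

For the reaction energy, the forecaster argued that a weak oxygen-oxygen bond and a carbon-carbon pi bond would be traded for two strong carbon-oxygen bonds. The three-membered ring would offset part of that gain. The forecaster thought that the acid formed would be more stable than the peracid. It concluded that the gain in bonds would outweigh the lost conjugation of the alkene.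

For the numbers, here the level is ωB97M-V/def2-TZVP//B3LYP-D3(BJ)/def2-SVP in the gas phase, energies are told in electronic energy and a barrier is measured from the separated molecules, save where something else is named. The saddle point comes out at a barrier that comes to 22.6 kcal/mol in electronic energy above the separated molecules at ωB97M-V/def2-TZVP//B3LYP-D3(BJ)/def2-SVP in the gas phase. The blind forecast of 15.0 kcal/mol for the barrier in electronic energy above the separated molecules at ωB97M-V/def2-TZVP//B3LYP-D3(BJ)/def2-SVP in the gas phase proved 7.6 kcal/mol too low.

How far does the figure depend on the method? With the saddle point and the minima on both sides kept as optimised at B3LYP-D3(BJ)/def2-SVP, the barrier in electronic energy above the separated molecules in the gas phase comes to 10.5 kcal/mol at B3LYP-D3(BJ)/def2-SVP, 26.2 kcal/mol at M06-2X/def2-TZVP, 19.2 kcal/mol at ωB97X-D/6-311+G(d,p), 20.9 kcal/mol at ωB97X-D/def2-SVP and 22.6 kcal/mol at ωB97M-V/def2-TZVP. Taking the shifts one at a time, from B3LYP-D3(BJ)/def2-SVP to M06-2X/def2-TZVP//B3LYP-D3(BJ)/def2-SVP the barrier, counted from the separated molecules, rises by 15.7 kcal/mol; both barriers are in electronic energy in the gas phase. Likewise, from B3LYP-D3(BJ)/def2-SVP to ωB97X-D/def2-SVP//B3LYP-D3(BJ)/def2-SVP the barrier, counted from the separated molecules, rises by 10.4 kcal/mol; both barriers are in electronic energy in the gas phase. In the same way, from B3LYP-D3(BJ)/def2-SVP to ωB97X-D/6-311+G(d,p)//B3LYP-D3(BJ)/def2-SVP the barrier, counted from the separated molecules, rises by 8.7 kcal/mol; both barriers are in electronic energy in the gas phase.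

Solvent comes last. For the continuum models, the barrier, counted from the separated molecules, falls by 1.6 kcal/mol on the way from the gas phase into a conductor-like polarizable continuum model of acetonitrile, at B3LYP-D3(BJ)/def2-SVP, in electronic energy. With the second model of that solvent, the barrier, counted from the separated molecules, moves by 0.3 kcal/mol on the way from the gas phase into the SMD (solvation model based on density) continuum model of acetonitrile, at B3LYP-D3(BJ)/def2-SVP, in electronic energy: the two values count as about the same. For toluene, the barrier, counted from the separated molecules, moves by 0.8 kcal/mol on the way from the gas phase into a conductor-like polarizable continuum model of toluene, at B3LYP-D3(BJ)/def2-SVP, in electronic energy: the two values count as about the same. The remaining model completes the set: the barrier, counted from the separated molecules, moves by 0.3 kcal/mol on the way from the gas phase into the SMD (solvation model based on density) continuum model of toluene, at B3LYP-D3(BJ)/def2-SVP, in electronic energy: the two values count as about the same.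

Where does the step lead? The step delivers a reaction energy of -51.3 kcal/mol in electronic energy between the separate, relaxed molecules of the two sides at ωB97M-V/def2-TZVP//B3LYP-D3(BJ)/def2-SVP in the gas phase. The blind forecast of -50.0 kcal/mol for the reaction energy in electronic energy between the separate, relaxed molecules of the two sides at ωB97M-V/def2-TZVP//B3LYP-D3(BJ)/def2-SVP in the gas phase proved 1.3 kcal/mol too high, which counts as a hit. The path shows a reaction energy of -54.9 kcal/mol in electronic energy between the minima at the two ends of the path at ωB97M-V/def2-TZVP//B3LYP-D3(BJ)/def2-SVP in the gas phase. The calculation also yields a reaction energy of -54.1 kcal/mol in electronic energy between the minima at the two ends of the path at B3LYP-D3(BJ)/def2-SVP in the gas phase.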